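Let us put the step on the board: `CC(C)(C)/[CH:6]=[N+:5](/C)[O-:9].O=C[CH:1]=[CH2:3]>>CC(C)(C)[C@@H:6]1[N:5](C)[O:9][C@H:1](C=O)[CH2:3]1`. On the left, C6 carries a tert-butyl group and one hydrogen, and N5 carries a methyl group and O9. On the alkene, C1 bears the formyl group and C3 is a methylene end. Two bonds form, C6-C3 and O9-C1, and a five-membered ring closes. C6-N5 drops to a single bond and C3-C1 drops to a single bond.

The step drawn here, read from left to right, is a 1,3-dipolar cycloaddition of a nitrone to an alkene.

What might we say from the drawing alone? The forecaster reasoned that the formyl group should make the alkene electron-poor and lower the barrier. The forecaster expected the tert-butyl group on C6 to push the barrier up somewhat. The forecaster concluded that both effects should enter its figure for the barrier. For the far end of the path, the forecaster reasoned that two new sigma bonds replacing two pi bonds should release a great deal of energy. It expected part of that to be paid back by the lost delocalisation of the nitrone and by the weak nitrogen-oxygen single bond of the product.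

To put numbers on this we need a convention. Here the level is ωB97M-V/def2-TZVP//B3LYP-D3(BJ)/def2-SVP in the gas phase, energies are told in electronic energy and a barrier is measured from the separated molecules, save where something else is named. The exo saddle point, with the formyl group s-cis to the reacting C3-C1 double bond, has a barrier of 14.5 kcal/mol in electronic energy above the separated molecules at ωB97M-V/def2-TZVP//B3LYP-D3(BJ)/def2-SVP in the gas phase. For this climb, the blind forecast of 13.0 kcal/mol for the barrier in electronic energy above the separated molecules at ωB97M-V/def2-TZVP//B3LYP-D3(BJ)/def2-SVP in the gas phase was 1.5 kcal/mol too low, which counts as a hit.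

Where else can we start counting? The two partners can also rest together in a complex, and from there the calculation has a barrier of 18.1 kcal/mol in electronic energy above the complex of the two partners at ωB97M-V/def2-TZVP//B3LYP-D3(BJ)/def2-SVP in the gas phase. Let us now compare the two zeros on the geometry's own footing. Counted from the complex of the two partners the barrier in electronic energy at B3LYP-D3(BJ)/def2-SVP in the gas phase is 5.7 kcal/mol higher than counted from the separated molecules. The depth of the complex is no sharp number here: in a double-zeta basis close partners borrow each other's basis functions, and that lowers both the complex and the transition state by a few kcal/mol against the separated molecules.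

Now we hold the geometries fixed and ask what other levels give. The barrier in electronic energy above the separated molecules in the gas phase, always with the saddle point and the minima on both sides as optimised at B3LYP-D3(BJ)/def2-SVP, comes to 7.0 kcal/mol at B3LYP-D3(BJ)/def2-SVP, 13.0 kcal/mol at B3LYP-D3(BJ)/def2-TZVP, 13.3 kcal/mol at M06-2X/6-311+G(d,p), 15.3 kcal/mol at ωB97X-D/def2-TZVP and 14.5 kcal/mol at ωB97M-V/def2-TZVP. We can read each of these as a shift. Going from B3LYP-D3(BJ)/def2-SVP to B3LYP-D3(BJ)/def2-TZVP//B3LYP-D3(BJ)/def2-SVP, in electronic energy in the gas phase, raises the barrier, counted from the separated molecules, by 6.0 kcal/mol. Next, going from B3LYP-D3(BJ)/def2-SVP to M06-2X/6-311+G(d,p)//B3LYP-D3(BJ)/def2-SVP, in electronic energy in the gas phase, raises the barrier, counted from the separated molecules, by 6.3 kcal/mol. The third of these is the ωB97X-D step: going from B3LYP-D3(BJ)/def2-SVP to ωB97X-D/def2-TZVP//B3LYP-D3(BJ)/def2-SVP, in electronic energy in the gas phase, raises the barrier, counted from the separated molecules, by 8.3 kcal/mol.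

Where does the step lead? The path ends with a -27.3 kcal/mol reaction energy in electronic energy between the minima at the two ends of the path at ωB97M-V/def2-TZVP//B3LYP-D3(BJ)/def2-SVP in the gas phase. We also note a -20.9 kcal/mol reaction energy in electronic energy between the minima at the two ends of the path at B3LYP-D3(BJ)/def2-SVP in the gas phase. The separated molecules show a -30.9 kcal/mol reaction energy in electronic energy between the separate, relaxed molecules of the two sides at ωB97M-V/def2-TZVP//B3LYP-D3(BJ)/def2-SVP in the gas phase. The blind forecast of -22.0 kcal/mol for the reaction energy in electronic energy between the separate, relaxed molecules of the two sides at ωB97M-V/def2-TZVP//B3LYP-D3(BJ)/def2-SVP in the gas phase was 8.9 kcal/mol too high.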